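`C[C@@H:6]1[N:7](O)[C:9](=O)[C@H:8]1N`

The bonds to be made and broken are named by the atom labels C6, N7, C8 and C9 of the reaction `C[C@@H:6]1[N:7](O)[C:9](=O)[C@H:8]1N>>C/[CH:6]=[CH:8]/N.O=[C:9]=[N:7]O`. The class of this step gathers steps that start from one molecule, drawn from two public data sets and recomputed at one level, in each of which, as here, a carbon-carbon bond breaks, a carbon-nitrogen bond breaks, a carbon-carbon single bond becomes a double bond and a carbon-nitrogen single bond becomes a double bond. For the class it counts which bonds change and which of them share an atom, nothing else in the molecule; no member has more than 9 non-hydrogen atoms.

The reactant is a beta-lactam, a four-membered cyclic amide whose ring runs from C6 through N7, C9 and C8 and back to C6. C6 carries a methyl group and one hydrogen, and it is bonded to the ring nitrogen N7. N7 bears a hydroxy group in place of the usual amide hydrogen and is also bonded to the carbonyl carbon C9. C9 carries the carbonyl oxygen outside the ring and is bonded to C8. C8 carries a primary amino group and one hydrogen, and it closes the ring through its bond to C6. Both C6 and C8 are drawn as stereocentres. In this step C8-C9 breaks and C6-N7 breaks, two bonds on opposite sides of the ring, and the single reactant molecule comes apart into two molecules. C8-C6 rises to a double bond, which gives an enamine with the methyl group on C6 and the amino group on C8 drawn trans across the new double bond. N7-C9 rises to a double bond, which gives an isocyanate: C9 now stands between its oxygen and N7, doubly bonded to each, and N7 bears the hydroxy group.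

Both barriers count from the minimum at the reactant end of the path, at B3LYP-D3(BJ)/def2-SVP, with geometries and harmonic frequencies of that level, as an ideal gas at 298.15 K and 1 atm; in this class one molecule passes through the saddle point. A free energy of activation holds more than the electronic barrier: the changes in zero-point energy and thermal enthalpy, and the entropy change times minus the temperature. In free energy the barrier of this step reads 39.6 kcal/mol, in electronic energy 42.3 kcal/mol: they differ by the correction, -2.7 kcal/mol. The entropy term alone comes to -0.4 kcal/mol: a single molecule keeps its translation and nearly all its rotation on the way to the saddle point. Over 77 counted steps of the class: a median correction of -3.5 kcal/mol, -4.7 kcal/mol to -2.2 kcal/mol for four in five; this step's correction lies inside that range. Taking 3.5 kcal/mol off the electronic barrier of each of these steps gave the one in free energy to within 1.3 kcal/mol in at least four cases in five: the margin to keep. Here: 42.3 kcal/mol less 3.5 kcal/mol leaves 38.8 kcal/mol, against 39.6 kcal/mol computed: 0.8 kcal/mol apart, inside the margin.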